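Groups at the reacting atoms, straight off the drawing: a cyano group on the carbon of the nitrile oxide, a dimethylamino group on one alkene carbon and an aldehyde group on the other, in `N#C[C:6]#[N+:8][O-:3].C[N:4](C)/[CH:1]=[CH:5]/C=O>>C[N:4](C)[C@H:1]1[C:6](C#N)=[N:8][O:3][C@@H:5]1C=O`.

The step drawn here, read from left to right, is a 1,3-dipolar cycloaddition of a nitrile oxide to an alkene.

Atom by atom now, for later me. In `N#C[C:6]#[N+:8][O-:3]`, C6 is triple-bonded to N8 and has no hydrogen. N8 carries the formal positive charge, and O3, bonded to N8, carries the formal negative one. In `C[N:4](C)/[CH:1]=[CH:5]/C=O`, C1 and C5 share the double bond and each bears one hydrogen. N4, with its two methyl groups, is the atom on C1, and the aldehyde carbon is the one on C5. These two substituents are drawn on opposite sides of C1-C5. Two bonds form: C6-C1 and O3-C5. C6-N8 drops to a double bond, and C1-C5 drops to a single bond. The product `C[N:4](C)[C@H:1]1[C:6](C#N)=[N:8][O:3][C@@H:5]1C=O` has a five-membered ring made of C1, C6, N8, O3 and C5, and it carries no formal charges. C1 and C5 are both stereocentres in it, each drawn with a defined configuration.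

Barriers are told in electronic energy, at B3LYP-D3(BJ)/def2-SVP; a barrier is counted from the separated molecules; no structure was relaxed in a solvent model: each such model acts on the gas-phase geometries as they are. The barrier of this step is 14.2 kcal/mol in the gas phase, 15.5 kcal/mol in a conductor-like polarizable continuum model of toluene; that makes a shift of +1.3 kcal/mol. Among the steps counted for the class, 1,540 in all, eight of ten shifts lie from +0.5 kcal/mol to +1.5 kcal/mol, around a median of +0.9 kcal/mol; this step belongs to those counted and lies within that span. Where a further step of this class comes in, to get the barrier in the conductor-like model of toluene, add 0.9 kcal/mol to the one in the gas phase, plus or minus 0.6 kcal/mol, the span's greatest distance from the median; the margin is on the shift alone, not on how true the continuum model is; more than half of the median shift is margin here (0.6 kcal/mol of 0.9 kcal/mol): the direction carries to a further step, the size much less so. Worked through for this step, 14.2 kcal/mol plus 0.9 kcal/mol equals 15.1 kcal/mol; in the conductor-like model of toluene the calculation finds 15.5 kcal/mol; the gap, 0.4 kcal/mol, lies inside the margin; had nothing been added, 1.3 kcal/mol would lie between the two.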